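`C[CH2:6][OH:4].COC(=O)OC[C:5](C)=[O:9]>>C[CH:6]=[O:4].COC(=O)OC[C@H:5](C)[OH:9]`

`C[CH2:6][OH:4].CC(C)OC[C:5](C)=[O:9]>>C[CH:6]=[O:4].CC(C)OC[C@H:5](C)[OH:9]`

Each of the two reactions drawn here, read from left to right, is an uncatalysed transfer of two hydrogens from an alcohol to a carbonyl group.

The methoxycarbonyloxy member and the isopropoxy member share the same alcohol and the same reacting atoms. The alcohol is ethanol: C6 is the carbon that carries the oxygen, and it also bears a methyl group and H6, while O4 is the hydroxyl oxygen and bears H4. The partner in each member is a methyl ketone, with C5 as its carbonyl carbon and O9 as its carbonyl oxygen. Two bonds break, H6-C6 and O4-H4, and two bonds form, H6-C5 and H4-O9. C6-O4 rises to a double bond, and C5-O9 drops to a single bond.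

The one change lies on the methylene carbon bonded to C5. In the methoxycarbonyloxy member, that carbon carries an oxygen joined to a methyl carbonate carbonyl; in the isopropoxy member, it carries an ether oxygen joined to an isopropyl group. Neither group sits on a reacting atom: each is attached to the neighbour of C5, one carbon away from it.

Ethanol ends up as acetaldehyde. Each ketone ends up as a secondary alcohol, with the former H6 on C5 and the former H4 on O9, and C5 is drawn as a stereocentre.

For either member a barrier is the height above the separated molecules; both levels are asked on one set of geometries, optimised at B3LYP-D3(BJ)/def2-SVP; all barriers here are electronic energies in the gas phase; a gap is called only where it is larger than 1.0 kcal/mol.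

For the methoxycarbonyloxy member the barrier at B3LYP-D3(BJ)/def2-SVP is 20.1 kcal/mol, for the isopropoxy member it is 18.8 kcal/mol; the gap is 1.3 kcal/mol, and the lower barrier is the isopropoxy member's.

At ωB97M-V/def2-TZVP, the methoxycarbonyloxy member has a barrier of 28.9 kcal/mol and the isopropoxy member one of 27.9 kcal/mol; at 1.0 kcal/mol apart the two are too close to call.

The barriers move by +8.8 kcal/mol for the methoxycarbonyloxy member and by +9.1 kcal/mol for the isopropoxy member between B3LYP-D3(BJ)/def2-SVP and ωB97M-V/def2-TZVP: the gap (the isopropoxy member's barrier less the methoxycarbonyloxy member's) goes from -1.3 kcal/mol to -1.0 kcal/mol and so moves by 0.3 kcal/mol.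

For the 250 pairs counted in this class, which 226 reactions make up, a gap moves by 0.4 kcal/mol in the median where a barrier moves by 9.1 kcal/mol (sizes alone), and by 0.8 kcal/mol or less in eight pairs of ten; counted over the 136 pairs whose gap is called at B3LYP-D3(BJ)/def2-SVP: the same order at ωB97M-V/def2-TZVP in 101, the other order in none, too close to call in 35; the count holds this pair too.

Should a further pair of this class come up, the gap at B3LYP-D3(BJ)/def2-SVP carries over to ωB97M-V/def2-TZVP as it is, within 0.8 kcal/mol in eight cases of ten; a barrier by itself moves by 9.1 kcal/mol in the median, at least twice as far as a gap (0.4 kcal/mol); how true either level is lies outside these numbers.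

With 0.3 kcal/mol, the move of this pair's gap lies within the 0.8 kcal/mol that eight of ten keep; the order of the two is called at B3LYP-D3(BJ)/def2-SVP and too close to call at ωB97M-V/def2-TZVP.

How often such an estimate holds was counted on some computed cases of the class; for further cases it may hold less often.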